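Start with the bonds to make and break, on the labelled drawing `C[S:2][O:8][CH2:9][C:3]#[C:5]c1ccccc1F>>C[S@@:2](=[O:8])[C:5](c1ccccc1F)=[C:3]=[CH2:9]`: C5-S2 is the new bond and C9-O8 is lost. The step drawn here, read from left to right, is a [2,3]-sigmatropic rearrangement of a propargylic sulfenate to an allenyl sulfoxide.

The left side is an open chain: S2 carries a methyl group and a single bond to O8, O8 is bonded to the methylene carbon C9, C9 is bonded to C3, and C3 is joined to C5 by a triple bond. C5 carries a phenyl ring with a fluorine on the ring carbon next to the point of attachment. The right side is a sulfoxide on an allene. Its carbon chain runs from a methylene end at C9 through C3 to C5. C3-C9 rises to a double bond and C5-C3 drops to a double bond. O8-S2 rises to a double bond, and sulfur is the sole partner of O8 on this side. S2 holds the methyl group, O8 and C5, and the drawing gives it one definite configuration. C5 bears the sulfur and the fluorinated ring, and no hydrogen. The reacting atoms S2, O8, C9, C3 and C5 form a ring of five atoms at the transition state.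

By reaction energy is meant the difference between the reactant and the product, each at its lowest located minimum; the geometries come from B3LYP-D3(BJ)/def2-SVP and stay the same at both levels; the energies are electronic, in the gas phase. From B3LYP-D3(BJ)/def2-SVP to ωB97M-V/def2-TZVP this step's reaction energy goes from 8.0 kcal/mol to -1.3 kcal/mol: the reaction energy shifts by -9.3 kcal/mol; the reaction energy's sign turns between the two levels. Over 138 counted steps of this class, the shift has a median of -7.8 kcal/mol, eight of ten from -9.1 kcal/mol to -6.7 kcal/mol; this step, one of those counted, lies under that span. On a further step of the class, the estimate of the reaction energy at ωB97M-V/def2-TZVP is the value at B3LYP-D3(BJ)/def2-SVP less 7.8 kcal/mol, allowing 1.3 kcal/mol, that span's farthest reach from its median; what the margin covers is the shift's spread among the counted steps, not the error of either level. For this step the rule yields 8.0 kcal/mol less 7.8 kcal/mol, that is 0.2 kcal/mol; the calculation at ωB97M-V/def2-TZVP has -1.3 kcal/mol; the two values lie 1.5 kcal/mol apart, outside the margin; without the median shift the two values lie 9.3 kcal/mol apart.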